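Look at the reactant `[CH2:4]=[CH:3][O:6][C@H:8]([CH:9]=[CH2:7])C1CCC1` before anything else. What sits on the reacting atoms? C8 carries a cyclobutyl ring, the oxygen O6 and the vinyl group made of C9 and C7. O6 is joined on its other side to C3, and C3 is doubly bonded to the methylene end C4. Now read the product `[O:6]=[CH:3][CH2:4][CH2:7]/[CH:9]=[CH:8]/C1CCC1`. C4-C7 forms and O6-C8 breaks. C3-O6 rises to a double bond, which gives the aldehyde, and C8-C9 rises to a double bond next to the cyclobutyl ring. C4-C3 drops to a single bond, and C9-C7 drops to a single bond as well. At the transition state the reacting atoms form a ring of six atoms, in a chair shape.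

How high would you put the barrier from the drawing alone? The forecaster reasoned that the cyclobutyl group on C8 should weaken the breaking bond slightly and should steady a partial positive character there. It expected the barrier to sit somewhat under that of the unsubstituted parent ether. The forecaster thought that nothing else in the molecule would pull the barrier down strongly. For the reaction energy, the forecaster argued that trading the ether bond and an alkene for a carbonyl group and a carbon-carbon single bond should supply the driving force. It expected the internal trans alkene of the product to add some further release of energy.

Now you need a convention for the energies: what follows is electronic energy at ωB97M-V/def2-TZVP on geometries from B3LYP-D3(BJ)/def2-SVP in the gas phase wherever nothing else is named, with each barrier counted from the reactant at its lowest located minimum. For this chair saddle point the calculation finds a barrier of 31.3 kcal/mol in electronic energy above the reactant at its lowest located minimum at ωB97M-V/def2-TZVP//B3LYP-D3(BJ)/def2-SVP in the gas phase. On the height of the climb, the blind forecast of 27.0 kcal/mol for the barrier in electronic energy above the reactant at its lowest located minimum at ωB97M-V/def2-TZVP//B3LYP-D3(BJ)/def2-SVP in the gas phase was 4.3 kcal/mol too low. What about the other side of the step? The aldehyde lies at a reaction energy in electronic energy between the separate, relaxed molecules of the two sides at ωB97M-V/def2-TZVP//B3LYP-D3(BJ)/def2-SVP in the gas phase that comes to -16.2 kcal/mol. The blind forecast of -20.0 kcal/mol for the reaction energy in electronic energy between the separate, relaxed molecules of the two sides at ωB97M-V/def2-TZVP//B3LYP-D3(BJ)/def2-SVP in the gas phase was 3.8 kcal/mol too low.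

What do other levels make of the same geometries? Set side by side, the barrier in electronic energy above the reactant at its lowest located minimum in the gas phase, always with the saddle point and the minima on both sides as optimised at B3LYP-D3(BJ)/def2-SVP, comes to 25.6 kcal/mol at B3LYP-D3(BJ)/def2-SVP, 32.3 kcal/mol at M06-2X/6-31G(d), 28.5 kcal/mol at PBE0-D3(BJ)/def2-SVP, 31.4 kcal/mol at ωB97X-D/def2-TZVP and 31.3 kcal/mol at ωB97M-V/def2-TZVP. Take each against the geometry's own level. To begin, going from B3LYP-D3(BJ)/def2-SVP to PBE0-D3(BJ)/def2-SVP//B3LYP-D3(BJ)/def2-SVP, in electronic energy in the gas phase, raises the barrier, counted from the reactant at its lowest located minimum, by 2.9 kcal/mol. Next, going from B3LYP-D3(BJ)/def2-SVP to ωB97X-D/def2-TZVP//B3LYP-D3(BJ)/def2-SVP, in electronic energy in the gas phase, raises the barrier, counted from the reactant at its lowest located minimum, by 5.9 kcal/mol. Finally, going from B3LYP-D3(BJ)/def2-SVP to M06-2X/6-31G(d)//B3LYP-D3(BJ)/def2-SVP, in electronic energy in the gas phase, raises the barrier, counted from the reactant at its lowest located minimum, by 6.7 kcal/mol.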